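`Br[C:6]#[N+:1][O-:8].C/[CH:4]=[N:9]/c1ccc(Cl)cc1>>C[C@H:4]1[O:8][N:1]=[C:6](Br)[N:9]1c1ccc(Cl)cc1`

`C=C[C:6]#[N+:1][O-:8].C/[CH:4]=[N:9]/c1ccc(Cl)cc1>>C=C[C:6]1=[N:1][O:8][C@H:4](C)[N:9]1c1ccc(Cl)cc1`

Read from left to right, both reactions drawn here are of one class: each is a 1,3-dipolar cycloaddition of a nitrile oxide to an imine.

The single change between the two structures is the group on C6: the bromo member has a bromine atom there, the vinyl member a vinyl group. Everything else in the starting materials is common to both. In each nitrile oxide, C6 is triple-bonded to N1, N1 carries a formal plus charge and O8 a formal minus charge. The partner is one and the same imine in both members: C4 carries a methyl group and a hydrogen and is double-bonded to N9, and N9 carries a para-chlorophenyl ring.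

The two ends of the nitrile oxide add across that imine double bond. Two bonds form, C6-N9 and O8-C4, and none is drawn as breaking. C6-N1 drops from a triple to a double bond, and N9-C4 drops to a single bond. The formal charges on N1 and O8 are gone in the products.

The changed group sits directly on a reacting atom: C6 is the carbon that takes up the new bond to N9. The bond from C6 to the group is drawn unchanged, and the carbon-carbon double bond of the vinyl member stays as it is.

Each product is a neutral five-membered ring running C4, O8, N1, C6, N9 and back to C4. The bromo member's product has the bromine atom on C6, and the vinyl member's product has the vinyl group there. In both, C4 holds the methyl group and is a stereocentre, and N9 holds the aryl ring.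

Which barrier is the lower is said only for gaps over 1.0 kcal/mol; the level and the medium stay the same throughout: B3LYP-D3(BJ)/def2-SVP, in the gas phase; both kinds of energy rest on the geometries computed at B3LYP-D3(BJ)/def2-SVP, and the harmonic frequencies are computed there too; the two barriers have the same kind of zero: the separated molecules; a free energy here means 298.15 K and an ideal gas at 1 atm for every molecule; from two separated molecules a barrier in free energy also counts the free motion that is lost when the two move as one at the saddle point, which the electronic energy leaves out. For the bromo member the barrier in electronic energy is 3.1 kcal/mol, for the vinyl member it is 3.9 kcal/mol; the gap, 0.8 kcal/mol, is too close to call. In free energy, the bromo member has a barrier of 16.0 kcal/mol and the vinyl member one of 18.1 kcal/mol, a gap of 2.1 kcal/mol with the bromo member as the lower. The change from electronic energy to free energy moves the bromo member's barrier by +12.9 kcal/mol and the vinyl member's by +14.2 kcal/mol: the gap (the vinyl member's barrier less the bromo member's) goes from +0.8 kcal/mol to +2.1 kcal/mol and so moves by 1.3 kcal/mol. For the 70 pairs counted in this class, which 61 reactions make up, barriers move by 13.1 kcal/mol in the median, gaps by 0.8 kcal/mol, each taken without its sign; in eight of ten pairs the gap moves by 1.5 kcal/mol at most; among the 59 pairs with a called gap in electronic energy the order is the same in free energy for 46, the other way round for none and too close to call for 13; this pair is one of those counted. For a further pair of this class, the gap in free energy is usually found within 1.5 kcal/mol of the gap in electronic energy; a single barrier is another matter: its median move, 13.1 kcal/mol, is at least twice the gap's, 0.8 kcal/mol; these numbers leave aside how near the harmonic treatment comes to the truth. Worked on this pair: a move of 1.3 kcal/mol, within the allowance of 1.5 kcal/mol; the order of the two is too close to call in electronic energy and called in free energy, with the bromo member the lower.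

How often such an estimate holds was counted on some computed cases of the class; for further cases it may hold less often.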